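`CC[N+:2](=[CH2:9])[O-:1].C/[CH:3]=[CH:5]/C1OCCO1`

Look at the ring of five reacting atoms at the saddle point, O1, N2, C9, C3 and C5, and keep the drawn step in view: `CC[N+:2](=[CH2:9])[O-:1].C/[CH:3]=[CH:5]/C1OCCO1>>CC[N:2]1[CH2:9][C@@H:3](C)[C@H:5](C2OCCO2)[O:1]1`.

The step drawn here, read from left to right, is a 1,3-dipolar cycloaddition of a nitrone to an alkene.

What can you read off the drawing? On the left, N2 carries an ethyl group and a formal plus charge. It is double-bonded to the methylene carbon C9 and singly bonded to O1, which has a formal minus charge. The partner has the double bond C3-C5, with a methyl group on C3 and, on C5, a ring holding two oxygen atoms. Which bonds must form? C9-C3 forms, and O1-C5 forms. And the double bonds? C9-N2 drops to a single bond, and C3-C5 drops to a single bond. This saddle point is endo, with methyl as the reference group.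

Where was the geometry found? The saddle point and the minima on both sides were optimised at B3LYP-D3(BJ)/def2-SVP, and every other level you meet here is a single point on those geometries. Two questions are open. What does each other level do to the barrier? And how high is the barrier at each of them? Here the level is B3LYP-D3(BJ)/def2-SVP in the gas phase, energies are told in electronic energy and a barrier is measured from the separated molecules, save where something else is named.

Begin with the level that swaps the basis set and keeps the functional: in electronic energy in the gas phase, the change from B3LYP-D3(BJ)/def2-SVP to B3LYP-D3(BJ)/6-31G(d)//B3LYP-D3(BJ)/def2-SVP moves the barrier, counted from the separated molecules, by 0.0 kcal/mol: the two values count as about the same. Now swap functional and basis set at once: in electronic energy in the gas phase, the change from B3LYP-D3(BJ)/def2-SVP to ωB97X-D/6-311+G(d,p)//B3LYP-D3(BJ)/def2-SVP raises the barrier, counted from the separated molecules, by 5.9 kcal/mol. What about the last level, which has that same functional with another basis set? In electronic energy in the gas phase, the change from B3LYP-D3(BJ)/def2-SVP to ωB97X-D/def2-TZVP//B3LYP-D3(BJ)/def2-SVP raises the barrier, counted from the separated molecules, by 7.9 kcal/mol.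

Now you can ask for the heights themselves. In the calculation, the barrier in electronic energy above the separated molecules in the gas phase, always with the saddle point and the minima on both sides as optimised at B3LYP-D3(BJ)/def2-SVP, comes to 6.0 kcal/mol at B3LYP-D3(BJ)/def2-SVP, 6.0 kcal/mol at B3LYP-D3(BJ)/6-31G(d), 11.9 kcal/mol at ωB97X-D/6-311+G(d,p) and 13.9 kcal/mol at ωB97X-D/def2-TZVP.

What about the other end of the path, the product `CCN1C[C@@H](C)[C@H](C2OCCO2)O1`? Here you compare the two sides as relaxed molecules. The step has a reaction energy that comes to -34.1 kcal/mol between the separate, relaxed molecules of the two sides, in electronic energy at B3LYP-D3(BJ)/def2-SVP in the gas phase. Beside it stands a reaction energy that comes to -35.4 kcal/mol between the separate, relaxed molecules of the two sides, in electronic energy at B3LYP-D3(BJ)/6-31G(d)//B3LYP-D3(BJ)/def2-SVP in the gas phase. The next single point gives a reaction energy that comes to -35.5 kcal/mol between the separate, relaxed molecules of the two sides, in electronic energy at ωB97X-D/6-311+G(d,p)//B3LYP-D3(BJ)/def2-SVP in the gas phase. And the final single point gives a reaction energy that comes to -33.7 kcal/mol between the separate, relaxed molecules of the two sides, in electronic energy at ωB97X-D/def2-TZVP//B3LYP-D3(BJ)/def2-SVP in the gas phase.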